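`Cl[C:2]#[CH:4].C[B:7](Cl)[Cl:8]`

The bonds to be made, C2-B7 and C4-Cl8, and the bond to be broken, B7-Cl8, stand in `Cl[C:2]#[CH:4].C[B:7](Cl)[Cl:8]>>C[B:7](Cl)/[C:2](Cl)=[CH:4]\[Cl:8]`. As drawn, from left to right, this step is a haloboration of an alkyne, boron and the halogen adding to one side over four centres. The alkyne `[CH:4]#[C:2]Cl` is chloroacetylene: C2 bears a chlorine, C4 bears a hydrogen, and the two carbons share a triple bond. The borane `C[B:7](Cl)[Cl:8]` is dichloro(methyl)borane: B7 bears a methyl group and two chlorines, of which Cl8 is the one that passes to carbon. Boron attaches at the carbon that bears chlorine, and Cl8 at the carbon that bears hydrogen. In the product `C[B:7](Cl)/[C:2](Cl)=[CH:4]\[Cl:8]`, C2-C4 is a double bond, B7 and Cl8 stand cis across it, and B7 bears the methyl group, one chlorine and C2. Gas phase, electronic energies, barriers from the separated molecules; the geometries come from B3LYP-D3(BJ)/def2-SVP. 25.8 kcal/mol at B3LYP/def2-SVP, 18.8 kcal/mol at B3LYP-D3(BJ)/def2-SVP: this step's barrier moves by -7.0 kcal/mol between the two. The 53 steps of its class computed alike show -8.0 kcal/mol in the median for that change, eight of ten between -10.4 kcal/mol and -6.1 kcal/mol: this step lies inside that span. In eight of ten or more of these steps the class's median, added to the barrier at B3LYP/def2-SVP, gave the barrier at B3LYP-D3(BJ)/def2-SVP to within 2.4 kcal/mol: on a next step of the class computed alike allow for that much. This step's own barriers, 25.8 kcal/mol at B3LYP/def2-SVP and 18.8 kcal/mol at B3LYP-D3(BJ)/def2-SVP, differ by 7.0 kcal/mol; the sum with the median, 17.8 kcal/mol, is 1.0 kcal/mol off, within the allowance. None of the 53 steps counted is this step.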